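Student: How do I read this step, `CC1(C)N(C(=NC(=N1)N)N)c1c(OC[CH:6]=[CH2:1])[c:3]ccc1>>NC1N(C(C)(N=C(N=1)N)C)c1c2[c:3](ccc1)[C@@H:6]([CH2:1])CO2`?

Tutor: Take the bonds. C6-C3 forms, and it is the one new bond that the drawing shows. C1-C6, a double bond in the reactant, becomes single in the product. As drawn, the step is a five-membered ring closure by an aryl radical on an allyl group.

Now look at what surrounds the reacting atoms. C3 is the ring carbon that carries the radical. Its neighbour in the benzene ring bears the oxygen, and that oxygen is joined through a methylene group to C6. C6 holds one hydrogen, and C1 is a methylene end, which in the product bears the unpaired electron. On the other side of the oxygen-bearing carbon sits a six-membered ring with three ring nitrogens, two amino groups and two methyl groups, bound through one of those nitrogens.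

So three questions are open. How far apart are C6 and C3 in the transition state? How much has C1-C6 changed there? How high does the barrier lie?

The transition state has a C6-C3 separation of 2.30 Å at the saddle point, alongside C1-C6 measuring 1.34 Å in the transition structure. For comparison, the computation yields a C1-C6 separation of 1.32 Å at the reactant end of the path and C1-C6 measuring 1.48 Å at the product end. The new ring has a C6-C3 separation of 1.52 Å at the path's product end.

Now the energies: gas-phase free energy (low modes after Grimme, at 298 K and 1 atm) is meant, measured from the minimum at the start of the path. The source of coordinates and energies is a neural network potential named OrbMol v2. For this step the computation finds a 2.9 kcal/mol barrier. And where does the step finish? It comes out with a -33.4 kcal/mol reaction energy, between the two end minima. A single starting conformer underlies the barrier. The potential was fitted to ωB97M-V/def2-TZVPD.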